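`CC(C)(C)O[C:3]1=[CH:2][S:7][C@H:5]1C>>CC(C)(C)O/[C:3](=[CH:5]\C)[CH:2]=[S:7]`

`COc1ccc([C:3]2=[CH:2][S:7][C@@H:5]2C)cc1>>COc1ccc(/[C:3]([CH:2]=[S:7])=[CH:5]\C)cc1`

As drawn, from left to right, either reaction is a four-electron ring opening of a 2H-thiete.

Both the tert-butoxy member and the 4-methoxyphenyl member start from the same four-membered ring of C2, C3, C5 and S7. C2 and C3 are joined by a double bond. C2 carries one hydrogen and is bonded to S7, and S7 is bonded to C5. C5 carries one hydrogen and a methyl group and closes the ring through its bond to C3. The bond that breaks is S7-C5, and no new bond forms between atoms that were apart. In the same step, C2-C3 drops to a single bond, while S7-C2 and C3-C5 each rise to a double bond. The one group that differs sits on C3: the tert-butoxy member has a tert-butoxy group attached through its oxygen, and the 4-methoxyphenyl member has a 4-methoxyphenyl group attached through a ring carbon, with the methoxy group opposite that point of attachment. C3 neither forms nor breaks a bond, and it stands next to C5, an atom of the breaking bond. The product of each member is an open-chain unsaturated thioaldehyde, with the group on C3 and S7 at the end of the chain.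

Each structure is the one optimised at B3LYP-D3(BJ)/def2-SVP, whatever the level of its energy; no lower barrier is named where the two lie within 1.0 kcal/mol; both members' barriers are counted from the reactant at its lowest located minimum; electronic energy and the gas phase apply to every barrier here.

At M06-2X/def2-TZVP one finds a barrier of 29.1 kcal/mol for the tert-butoxy member and of 27.9 kcal/mol for the 4-methoxyphenyl member; the 4-methoxyphenyl member's is the lower by 1.2 kcal/mol.

At ωB97M-V/def2-TZVP, the tert-butoxy member has a barrier of 29.0 kcal/mol and the 4-methoxyphenyl member one of 27.7 kcal/mol; between the two lies a gap of 1.3 kcal/mol, the 4-methoxyphenyl member being the lower.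

Going from M06-2X/def2-TZVP to ωB97M-V/def2-TZVP, the barrier of the tert-butoxy member moves by -0.1 kcal/mol, that of the 4-methoxyphenyl member by -0.2 kcal/mol; the gap between the two, counted as the 4-methoxyphenyl member's barrier less the tert-butoxy member's, changes from -1.2 kcal/mol to -1.3 kcal/mol, by 0.1 kcal/mol.

Over 114 counted pairs, made of 91 reactions of this class, the median size of a barrier's move is 0.2 kcal/mol, that of a gap's move 0.1 kcal/mol; 0.7 kcal/mol or less is the move of eight gaps in ten; where the gap is called at M06-2X/def2-TZVP, in 71 pairs, the order holds at ωB97M-V/def2-TZVP in 71, turns in none and is too close to call in none; this pair is one of those counted.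

With a further pair of the class in view, carry the gap over from M06-2X/def2-TZVP to ωB97M-V/def2-TZVP unchanged and allow 0.7 kcal/mol, which covers eight cases of ten; the barriers themselves move at least twice as far: 0.2 kcal/mol in the median against 0.1 kcal/mol; what is counted is what the change of level does to a pair's gap, not the error of either level.

Worked on this pair: a move of 0.1 kcal/mol, within the allowance of 0.7 kcal/mol; the 4-methoxyphenyl member has the lower barrier at M06-2X/def2-TZVP and at ωB97M-V/def2-TZVP alike: the order holds.

How often such an estimate holds was counted on some computed cases of the class; for further cases it may hold less often.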